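`[Cl:3][C:5][Cl:1].CCOC[C:6]#[CH:9]`

Which bonds have to be made and which broken between C5, C6 and C9 in `[Cl:3][C:5][Cl:1].CCOC[C:6]#[CH:9]>>CCOC[C:6]1=[CH:9][C@@:5]1([Cl:3])[Cl:1]`?

As drawn, from left to right, this step is an addition of a singlet carbene to an alkyne (a cyclopropene forms).

Start with the two bonds to be made: C5-C9 forms and C5-C6 forms. Each runs from the single carbon atom of the left-hand molecule to one carbon of the triple bond. As drawn, nothing has to be broken outright: no atom leaves, and every atom on the left of the arrow is found again on the right. What gives way is one of the three bonds between the alkyne carbons: C6-C9 drops to a double bond.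

Now take each molecule in turn and see what those atoms carry. The carbene, `[Cl:3][C:5][Cl:1]`, has three atoms in all: C5 holds Cl3 and Cl1 by single bonds, and these are the only two bonds it has as drawn. The alkyne, `CCOC[C:6]#[CH:9]`, has its triple bond at the end of the chain. C9 carries a hydrogen and nothing further. C6 carries a methylene group, which leads through an ether oxygen to an ethyl group. So the two ends of the triple bond differ as drawn, one with a hydrogen, the other with the ethoxymethyl chain, and the bonds of that chain are the same on both sides of the arrow.

What is new in `CCOC[C:6]1=[CH:9][C:5]1([Cl:3])[Cl:1]` is a three-membered ring of C5, C6 and C9, with the double bond inside it. C5 now bears two chlorines and two ring carbons, C9 its hydrogen, and C6 the ethoxymethyl chain.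

Electronic energies in the gas phase, barriers from the complex of the two partners; both levels on geometries from B3LYP-D3(BJ)/def2-SVP. From the separated molecules this step's barrier at B3LYP-D3(BJ)/def2-SVP reads -1.1 kcal/mol: the minus sign means that the saddle point lies below them; they first bind to a complex 5.2 kcal/mol below them, and from that complex the barriers here are counted. Keep basis-set superposition in mind: with a double-zeta basis, partners that sit close use each other's basis functions, so the complex and the saddle point both come out a few kcal/mol too low relative to the separated molecules. From B3LYP-D3(BJ)/def2-SVP to B3LYP-D3(BJ)/def2-TZVP this step's barrier goes from 4.1 kcal/mol to 4.9 kcal/mol: by +0.8 kcal/mol. Over 111 steps of the class, computed alike, that change has a median of +0.6 kcal/mol; its middle eight tenths run from 0.0 kcal/mol to +1.1 kcal/mol: this step lies inside that span. In eight of ten or more of these steps the class's median, added to the barrier at B3LYP-D3(BJ)/def2-SVP, gave the barrier at B3LYP-D3(BJ)/def2-TZVP to within 0.6 kcal/mol: on a next step of the class computed alike allow for that much. For this step the sum is 4.7 kcal/mol and the barrier at B3LYP-D3(BJ)/def2-TZVP 4.9 kcal/mol: 0.2 kcal/mol apart, within the allowance; with nothing added the two barriers lie 0.8 kcal/mol apart; this step is one of the 111 steps counted.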